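`CCO[C:8](=[CH2:3])[CH2:6][S@@:2](C)=[O:7]`

Bonds to make and break, C3-O7 and C6-S2, read off this reaction: `CCO[C:8](=[CH2:3])[CH2:6][S@@:2](C)=[O:7]>>CCO[C:8]([CH2:3][O:7][S:2]C)=[CH2:6]`. The step drawn here, read from left to right, is a [2,3]-sigmatropic rearrangement of an allylic sulfoxide or selenoxide (the Mislow-Evans type).

The reactant `[CH2:3]=[C:8]([CH2:6][S@@:2](C)=[O:7])OCC` is one neutral open-chain molecule, and its backbone runs C3, C8, C6, S2, with O7 on the sulfur. C3 is a terminal methylene carbon with two hydrogens, joined by a double bond to C8. C8 carries an ethoxy group through the ethoxy oxygen, so the C3-C8 double bond belongs to an enol ether. C6 is a methylene carbon between C8 and S2. S2 is the sulfoxide sulfur: it bears a methyl group, C6 and O7, the last drawn with a double bond, and it is drawn as a stereocentre. O7 is bonded to S2 alone.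

Now the changes, bond by bond. The new bond C3-O7 joins the terminal methylene carbon to the sulfoxide oxygen. C6-S2 breaks, and C6 has lost its sulfur. C8-C6 rises to a double bond. C3-C8 drops to a single bond. S2-O7 drops to a single bond. At the saddle point, the reacting atoms C3, C8, C6, S2 and O7 form a ring of five atoms.

The product `[CH2:6]=[C:8]([CH2:3][O:7][S:2]C)OCC` is an isomer of the reactant, a sulfenate ester. What is new in it: C3 now bears O7, C6 is the terminal methylene carbon of the enol ether, and S2 bears the methyl group and O7, with no stereo mark as drawn.

Counted from the reactant at its lowest located minimum; in this class one molecule passes through the saddle point; all at B3LYP-D3(BJ)/def2-SVP in the gas phase, the geometries and harmonic frequencies too. Added here is the change in zero-point energy, the energy that a molecule's vibrations keep even at absolute zero. A correction of -0.6 kcal/mol leads from 17.0 kcal/mol in electronic energy to 16.4 kcal/mol with zero-point energy. 114 reactions counted for the class: a median correction of -0.7 kcal/mol, four in five between -1.0 kcal/mol and -0.5 kcal/mol. What to try on a further reaction of the class: take off 0.7 kcal/mol, allow a margin of 0.3 kcal/mol; at least four cases in five stayed inside that. For this reaction the median correction gives 16.3 kcal/mol, the computed barrier 16.4 kcal/mol: a gap of 0.1 kcal/mol, inside the margin.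

How often such an estimate holds was counted on some computed cases of the class; for further cases it may hold less often.

With the geometries unchanged, a better level, ωB97M-V/def2-TZVP, gives this step an electronic barrier of 32.8 kcal/mol.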